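The step as drawn is `N(C(c1ccc(cc1)CNc1ccncc1)=O)c1c(OC[CH:1]=[CH2:9])[c:3]cc(F)c1>>c1nccc(c1)NCc1ccc(C(=O)Nc2cc(c[c:3]3[C@@H:1](COc32)[CH2:9])F)cc1`. Read the left side with care. C3 is the ring carbon with the open valence, and it carries no substituent. One of its ring neighbours bears the ether oxygen. The other bears only hydrogen and stands next to the carbon with the fluorine. The amide nitrogen sits on the ring carbon on the other side of the oxygen-bearing carbon. The oxygen is joined to a methylene group, that methylene is joined to C1, and C1 is double-bonded to the terminal carbon C9. The step is a closure of a five-membered ring by an aryl radical onto an allyl group.

What has to change? C1-C3 forms, and no bond breaks. C9-C1 turns into a single bond, and in the product the open valence stands on C9.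

Two things have to be known about the geometry. How far apart are C1 and C3 at the transition state? How long is C9-C1 there? The optimised structure shows C1-C3 of length 2.30 Å at the saddle, alongside C9-C1 measuring 1.34 Å at the transition state. What does that second length mean on its own? A sceptic wants both drawn structures beside it, and the computation returns C9-C1 at 1.32 Å at the path's start and C9-C1 measuring 1.48 Å in the path's last minimum. For the new ring bond the computed structure has C1-C3 measuring 1.52 Å at the path's end.

All of this is geometry, and the cost of the step remains to be asked. For the energies, the measure is gas-phase electronic energy, from the reactant-side minimum. A neural network potential named OrbMol v2 yielded both geometries and energies. How high is the climb? The step has a barrier that comes to 2.9 kcal/mol. And where does it finish? The calculation yields a reaction energy that comes to -33.5 kcal/mol from start to end of the path. The barrier is that of one starting conformer. The potential imitates ωB97M-V with def2-TZVPD.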